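`COC(OC)/[C:7](=[CH:2]/[O:5][C:6](C)=O)[C:3](C)=[O:4]`

What does changing the group on C7 from dimethoxymethyl to trimethylsiloxy do to the barrier of this acetyl migration?

In both reactants the acetyl carbon C6 is bonded to O5, O5 is bonded to C2, C2 is double-bonded to C7, and C7 also carries the ketone carbon C3 with its oxygen O4. The dimethoxymethyl member is `COC(OC)/[C:7](=[CH:2]/[O:5][C:6](C)=O)[C:3](C)=[O:4]` and the trimethylsiloxy member is `C[C:6](=O)[O:5]/[CH:2]=[C:7](/O[Si](C)(C)C)[C:3](C)=[O:4]`. C6 moves from O5 to O4: O4-C6 forms and O5-C6 breaks. For the dimethoxymethyl member the whole change reads `COC(OC)/[C:7](=[CH:2]/[O:5][C:6](C)=O)[C:3](C)=[O:4]>>COC(OC)/[C:7]([CH:2]=[O:5])=[C:3](\C)[O:4][C:6](C)=O`. Along the chain, C3-C7 rises to a double bond and C2-O5 rises to a double bond, while O4-C3 drops to a single bond and C7-C2 drops to a single bond. The varied group is on C7. That atom forms and breaks no bond itself, and both of its chain bonds change order. In the dimethoxymethyl member C7 is bonded to a carbon bearing two methoxy groups; in the trimethylsiloxy member it is bonded to an oxygen bearing the silyl group.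

The forecaster pictured the chain O5, C2, C7, C3, O4 as a delocalized unit at the transition state that would share negative charge between the two oxygens and C7. The forecaster expected the dimethoxymethyl group to accept some of that charge. The forecaster reasoned that the trimethylsiloxy group would work against the delocalization because its lone pair would stand on that same carbon. It also reasoned that this member would give up a push-pull stabilization of its reactant, but was mistaken to single this member out for that: the trimethylsiloxy group and the ketone share C7, and the push-pull path runs from O5 to the ketone in both members. The forecaster concluded that the dimethoxymethyl member would have the lower barrier and put a size on the gap.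

Energies are given in electronic energy at ωB97M-V/def2-TZVP//B3LYP-D3(BJ)/def2-SVP in the gas phase, unless something else is named, and a barrier is counted from the reactant at its lowest located minimum. The blind forecast that the dimethoxymethyl member would have the lower barrier holds: the barrier in electronic energy above the reactant at its lowest located minimum at ωB97M-V/def2-TZVP//B3LYP-D3(BJ)/def2-SVP in the gas phase for the dimethoxymethyl member, 15.6 kcal/mol, is lower than that for the trimethylsiloxy member, 19.3 kcal/mol. In the calculation, the barrier in electronic energy above the reactant at its lowest located minimum at ωB97M-V/def2-TZVP//B3LYP-D3(BJ)/def2-SVP in the gas phase of the dimethoxymethyl member lies 3.7 kcal/mol below that of the trimethylsiloxy member. For the size of this gap, the blind forecast of 2.0 kcal/mol for the gap by which the dimethoxymethyl member would lie below the other, both barriers taken in electronic energy above the reactant at its lowest located minimum at ωB97M-V/def2-TZVP//B3LYP-D3(BJ)/def2-SVP in the gas phase, came out 1.7 kcal/mol too small, which counts as a hit.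

Next come the two transition states, beginning with the bonds around C6. The charges are IAO charges and the bond orders are of Wiberg's kind, in the IAO basis, at B3LYP-D3(BJ)/def2-SVP. In the optimised structure of the trimethylsiloxy member, O4-C6 at the transition state of the trimethylsiloxy member, 1.74 Å, and O5-C6, 1.74 Å, are about the same. Across the pair, the two members are about the same in the O4-C6 distance, the O5-C6 distance, the charge on O4, the charge on O5 and the charge on C6, all at the transition state. The transition state is central in both members. At the end of the step, the reaction energy in electronic energy between the separate, relaxed molecules of the two sides at ωB97M-V/def2-TZVP//B3LYP-D3(BJ)/def2-SVP in the gas phase for the trimethylsiloxy member, 1.3 kcal/mol, is lower than that for the dimethoxymethyl member, 3.0 kcal/mol. For comparison, the barrier in electronic energy above the reactant at its lowest located minimum at B3LYP-D3(BJ)/def2-SVP in the gas phase for the dimethoxymethyl member, 13.2 kcal/mol, is lower than that for the trimethylsiloxy member, 18.6 kcal/mol.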